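`N[CH2:1][C@H:3](N)[CH:4]=O`

Two bonds have to break and one has to form. C1-H1 breaks, C3-C4 breaks, and C4-H1 forms. The starting molecule is `N[CH2:1][C@H:3](N)[CH:4]=O`: C3 carries an amino group and the aldehyde carbon C4, and its neighbour C1 carries the other amino group and the hydrogen H1.

What becomes of the pieces? C4 leaves with its oxygen and takes H1 along, which gives `O=[CH2:4]`. What is left of the chain is `N/[CH:1]=[CH:3]\N`, in which C3-C1 rises to a double bond.

How do the reacting atoms meet at the saddle point? H1 has to pass from C1 to C4 while C3 still links these two carbons. At the saddle point the reacting atoms C1, H1, C4 and C3 form a ring of four atoms.

Where do the geometries come from? The saddle point and the minima on both sides of it were optimised at B3LYP-D3(BJ)/def2-SVP in the gas phase. Every other level named below is a single point on those geometries.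

How high is the climb to this four-membered ring, and how much does the answer move when the level is changed? A convention is needed before any energy is named: what follows is electronic energy at B3LYP-D3(BJ)/def2-SVP in the gas phase wherever nothing else is named, with each barrier counted from the minimum at the reactant end of the path.

What does the dispersion term do to the climb? The calculation gives a plain answer: at B3LYP-D3(BJ)/def2-SVP, in electronic energy, the D3(BJ) dispersion term moves the barrier, counted from the minimum at the reactant end of the path, by 0.0 kcal/mol, which counts as about the same.

What happens on going to the next level? According to the calculation, set against B3LYP-D3(BJ)/def2-SVP, M06-2X/def2-TZVP//B3LYP-D3(BJ)/def2-SVP raises the barrier, counted from the minimum at the reactant end of the path, by 6.0 kcal/mol, both in electronic energy in the gas phase.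

And on going to the remaining level? Here the calculation finds that set against B3LYP-D3(BJ)/def2-SVP, ωB97M-V/def2-TZVP//B3LYP-D3(BJ)/def2-SVP raises the barrier, counted from the minimum at the reactant end of the path, by 5.5 kcal/mol, both in electronic energy in the gas phase.

Which barriers stand behind these shifts? Taken in the same order of levels, the barrier in electronic energy above the minimum at the reactant end of the path in the gas phase, always with the saddle point and the minima on both sides as optimised at B3LYP-D3(BJ)/def2-SVP, comes to 50.6 kcal/mol at B3LYP-D3(BJ)/def2-SVP, 50.6 kcal/mol at B3LYP/def2-SVP, 56.6 kcal/mol at M06-2X/def2-TZVP and 56.1 kcal/mol at ωB97M-V/def2-TZVP.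

Where does the product pair lie relative to the starting molecule? At the geometry's own level the calculation gives a reaction energy in electronic energy between the minima at the two ends of the path at B3LYP-D3(BJ)/def2-SVP in the gas phase that comes to 18.1 kcal/mol. With the dispersion term left out, it gives a reaction energy in electronic energy between the minima at the two ends of the path at B3LYP/def2-SVP//B3LYP-D3(BJ)/def2-SVP in the gas phase that comes to 18.4 kcal/mol. The next level yields a reaction energy in electronic energy between the minima at the two ends of the path at M06-2X/def2-TZVP//B3LYP-D3(BJ)/def2-SVP in the gas phase that comes to 20.4 kcal/mol. The remaining level yields a reaction energy in electronic energy between the minima at the two ends of the path at ωB97M-V/def2-TZVP//B3LYP-D3(BJ)/def2-SVP in the gas phase that comes to 21.9 kcal/mol.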